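`COC(=O)Oc1ccc([C:4]2=[CH:3][C:5](=[O:9])[C:10](=[O:6])[O:8]2)cc1`

A: Start with the reactant. It has a ring of five atoms. C5 bears the carbonyl oxygen O9, C10 bears the carbonyl oxygen O6 and is joined to the ring oxygen O8, and C3, which carries a hydrogen, has its double bond to C4. C4 carries the aryl group, whose para position holds a methyl carbonate.

B: And the reaction as drawn?

A: Drawn out, it runs `COC(=O)Oc1ccc([C:4]2=[CH:3][C:5](=[O:9])[C:10](=[O:6])[O:8]2)cc1>>COC(=O)Oc1ccc([C:4]([CH:3]=[C:5]=[O:9])=[O:8])cc1.[C-:10]#[O+:6]`.

B: Which bonds have to change?

A: O8-C10 and C10-C5 break, and C10 and O6 leave as one unit. O8-C4 rises to a double bond, C5-C3 rises to a double bond, C10-O6 rises to a triple bond, and C3-C4 drops to a single bond.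

A: The step drawn here, read from left to right, is a loss of carbon monoxide from a furan-2,3-dione to an alpha-oxoketene.

B: How high is the saddle point between these two ends? And which of its several numbers is "the barrier"?

A: Barriers are counted from the reactant at its lowest located minimum; unless something else is named they are given in electronic energy, in the gas phase, at ωB97M-V/def2-TZVP//B3LYP-D3(BJ)/def2-SVP. On that footing the calculation arrives at a barrier of 28.1 kcal/mol in electronic energy above the reactant at its lowest located minimum at ωB97M-V/def2-TZVP//B3LYP-D3(BJ)/def2-SVP in the gas phase.

B: That is the bare electronic energy. What comes next?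

A: Zero-point energy is the energy of vibration that every molecule keeps even in its lowest vibrational state. With it, the saddle point carries a barrier of 25.3 kcal/mol in electronic energy with zero-point energy above the reactant at its lowest located minimum at ωB97M-V/def2-TZVP//B3LYP-D3(BJ)/def2-SVP in the gas phase.

B: Enthalpy?

A: Enthalpy brings a barrier of 26.1 kcal/mol in enthalpy above the reactant at its lowest located minimum at ωB97M-V/def2-TZVP//B3LYP-D3(BJ)/def2-SVP in the gas phase.

B: And free energy?

A: The harmonic treatment yields a barrier of 23.6 kcal/mol in free energy (harmonic, 1 atm) above the reactant at its lowest located minimum at ωB97M-V/def2-TZVP//B3LYP-D3(BJ)/def2-SVP in the gas phase.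

B: What of the low modes?

A: Treated after Grimme, they yield a barrier of 24.2 kcal/mol in free energy (low modes after Grimme, 1 atm) above the reactant at its lowest located minimum at ωB97M-V/def2-TZVP//B3LYP-D3(BJ)/def2-SVP in the gas phase.

B: And the standard state?

A: With the other standard state, the harmonic treatment stands at a barrier of 23.6 kcal/mol in free energy (harmonic, 1 M) above the reactant at its lowest located minimum at ωB97M-V/def2-TZVP//B3LYP-D3(BJ)/def2-SVP in the gas phase. The Grimme treatment stands at a barrier of 24.2 kcal/mol in free energy (low modes after Grimme, 1 M) above the reactant at its lowest located minimum at ωB97M-V/def2-TZVP//B3LYP-D3(BJ)/def2-SVP in the gas phase.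

B: All of these count from the reactant at its lowest located minimum. Does the end of the path offer a starting point of its own?

A: It does. Counted that way, the calculation has a barrier of 28.1 kcal/mol in electronic energy above the minimum at the reactant end of the path at ωB97M-V/def2-TZVP//B3LYP-D3(BJ)/def2-SVP in the gas phase.

B: Where does the step lead?

A: The step has a 12.3 kcal/mol reaction energy in electronic energy between the minima at the two ends of the path at ωB97M-V/def2-TZVP//B3LYP-D3(BJ)/def2-SVP in the gas phase.

B: The path has a 19.4 kcal/mol reaction energy in electronic energy between the minima at the two ends of the path at B3LYP-D3(BJ)/def2-SVP in the gas phase.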